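I start with what the forecaster had. It had the structures, the bonds that change, the level and the medium. It had no number from the calculation. I look from the same place first.

I write the step down: `CC(C)/[CH:2]=[N+:5](\C)[CH2-:4].C[C:8]#[CH:6]>>CC(C)[C@H:2]1[N:5](C)[CH2:4][C:8](C)=[CH:6]1`.

The step drawn here, read from left to right, is a 1,3-dipolar cycloaddition of an azomethine ylide to an alkyne.

Partner A is `[CH2-:4]/[N+:5](C)=[CH:2]/C(C)C`, which bears C2, C4 and N5, and partner B is `[CH:6]#[C:8]C`, which bears C6 and C8.

I read the drawing atom by atom. C2 carries the isopropyl group. C4 is the methylene end and bears the formal minus charge. N5 bears the formal plus charge and a methyl group. C8 carries a methyl group, and C6 carries a hydrogen. C2 bonds to C6 and C4 bonds to C8, so a ring of five atoms closes: C2, N5, C4, C8 and C6. C2-N5 is drawn double on the left and single on the right. C6-C8 is drawn triple on the left and double on the right.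

Now the forecaster's reasoning, in short. The forecaster reasoned that the ylide would be a reactive partner with no stabilising acceptor on either carbon. The forecaster expected a barrier that the isopropyl group and the bending of the linear alkyne would raise somewhat. The forecaster reasoned that two new sigma bonds for two lost pi bonds would make the step strongly downhill. That should push the saddle point toward the reactant side. The forecaster concluded that the transition state would be early, with long forming bonds.

The two lengths were expected to differ. The forecaster thought that the unsubstituted end C4 would carry the larger share of the negative charge. It reasoned that C4-C8 should be the more advanced bond. The isopropyl group on C2 was thought to hinder approach and to spread the orbital coefficient. C2-C6 should then be the longer of the two.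

Now I turn to the calculation. Unless something else is named, an energy here is an electronic energy at ωB97M-V/def2-TZVP on geometries from B3LYP-D3(BJ)/def2-SVP in the gas phase and a barrier is counted from the separated molecules.

Closing the ring comes with a reaction energy that comes to -91.9 kcal/mol between the separate, relaxed molecules of the two sides, in electronic energy at ωB97M-V/def2-TZVP//B3LYP-D3(BJ)/def2-SVP in the gas phase.

The saddle point on the way there has a single imaginary frequency of 249i cm-1.

How high is it? The path shows a 3.4 kcal/mol barrier above the complex of the two partners, in electronic energy at ωB97M-V/def2-TZVP//B3LYP-D3(BJ)/def2-SVP in the gas phase.

The second count comes to a -0.2 kcal/mol barrier above the separated molecules, in electronic energy at ωB97M-V/def2-TZVP//B3LYP-D3(BJ)/def2-SVP in the gas phase.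

The blind forecast of 13.0 kcal/mol for the barrier in electronic energy above the separated molecules at ωB97M-V/def2-TZVP//B3LYP-D3(BJ)/def2-SVP in the gas phase proved 13.2 kcal/mol too high.

The minus sign means that the saddle point lies below the separated molecules, which first bind to a complex 3.6 kcal/mol below them.

Next, the geometry of the saddle point. The optimised structure has a C2-C6 distance of 2.58 Å at the transition state.

The forecast of 2.40 Å for C2-C6 proved 0.18 Å too short.

I go on to the second forming bond and find a C4-C8 distance of 2.54 Å.

The forecast of 2.25 Å for C4-C8 proved 0.29 Å too short.

Side by side, C4-C8 at the transition state, 2.54 Å, is shorter than C2-C6, 2.58 Å.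

For scale, the finished ring has a C2-C6 distance of 1.52 Å at the product end of the path and a C4-C8 distance of 1.52 Å.

What does each partner pay to reach this geometry? Partner A pays an electronic distortion energy of partner A of 3.6 kcal/mol at B3LYP-D3(BJ)/def2-SVP in the gas phase. Partner B pays an electronic distortion energy of partner B of 5.1 kcal/mol at B3LYP-D3(BJ)/def2-SVP in the gas phase. Against these stands an electronic interaction energy of -11.0 kcal/mol between the two distorted partners at the transition state at B3LYP-D3(BJ)/def2-SVP in the gas phase.

Which orbital pair lies closer? The gap from the HOMO of partner A to the LUMO of partner B at B3LYP-D3(BJ)/def2-SVP, 5.3 eV, is smaller than the gap from the HOMO of partner B to the LUMO of partner A at B3LYP-D3(BJ)/def2-SVP, 7.3 eV.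

Now charge and bond order. The charges are IAO charges and the bond orders are of Wiberg's kind, in the IAO basis, at B3LYP-D3(BJ)/def2-SVP.

I follow the charge first: partner A has given up 0.12 e of charge at the transition state, and partner B has taken up 0.12 e of charge at the transition state.

Then the bonds. The two forming bonds show C2-C6 with a bond order of 0.18 at the transition state and C4-C8 with a bond order of 0.18. The bonds of the starting partners show C2-N5 with a bond order of 1.35, C6-C8 with a bond order of 2.68 and C4-N5 with a bond order of 1.33.

How far have the new bonds come? C2-C6 stands at 16% of its change in bond order, and C4-C8 stands at 17% of its change in bond order.

Along the path the bonds change in one stage.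

On average the two forming bonds stand at 17% of their change in bond order at the transition state.

On the position of the saddle point along the path: the blind forecast that the transition state would be early holds: the saddle point is early.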